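Take the drawing at its word: `C[NH+:4](C)[C:2](=C(Cl)Cl)[O-:9].[OH2:5]>>C[N:4](C)[C:2](=C(Cl)Cl)[OH:9].[OH2:5]`. N4 bears two methyl groups and H4, carries the formal positive charge and is bonded to C2. C2 also bears O9, which carries the formal negative charge, and is double-bonded to a carbon holding two chlorine atoms. Partner A is `C[NH+:4](C)[C:2]([O-:9])=C(Cl)Cl`, which bears C2, H4, N4 and O9, and partner B is `[OH2:5]`, which bears O5 and H5. As drawn, from left to right, this step is a proton transfer step of an addition of a nitrogen nucleophile to a heterocumulene (the proton moves in the zwitterion over one relay molecule).

What has to happen? H4-N4 and O5-H5 break, and H4-O5 and O9-H5 form. O5 is the atom that receives H4 and surrenders H5. The drawing shows N4-C2 and O9-C2 as single bonds on each side of the arrow, and that needs checking too. Does an intermediate stand between the two ends, with one proton moved and the other still at home? How far has each bond come at the saddle point? What does the passage cost?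

The intermediate comes up for inspection at once: the path has a single stage, and the calculation assigns the saddle point a single imaginary frequency of 1373i cm-1. Its geometry has 1.27 Å for H4-O5 and 1.16 Å for O9-H5 and 1.24 Å for H4-N4 and 1.26 Å for O5-H5 at the transition state.

Lengths need a yardstick for progress. By bond order is meant the Wiberg bond order in the IAO basis, by charge the IAO charge, at B3LYP-D3(BJ)/ma-def2-SVP (with p functions on hydrogen). Take H4, the proton leaving N4: H4-O5 has covered 40% of the way to its product bond order at the transition state, and H4-N4 has covered 38% of the way to its product bond order. Now H5, the proton bound for O9: O9-H5 has covered 60% of the way to its product bond order, and O5-H5 has covered 58% of the way to its product bond order. Along the path O9-H5 and O5-H5 change together. Across the two transfers, O9-H5 is further along than H4-O5 at the transition state.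

Where on the path does this place the structure? On average the four forming and breaking bonds stand at 49% of their change in bond order at the transition state, and the saddle point is central. And the bonds drawn as single? The optimised saddle point has a bond order of 0.94 for N4-C2 at the transition state and a bond order of 1.22 for O9-C2.

Which partner gives electrons? Partner A has given up 0.05 e of charge at the transition state, and partner B has taken up 0.05 e of charge at the transition state. And the frontier orbitals? The gap from the HOMO of partner A to the LUMO of partner B at B3LYP-D3(BJ)/ma-def2-SVP (with p functions on hydrogen), 6.8 eV, is smaller than the gap from the HOMO of partner B to the LUMO of partner A at B3LYP-D3(BJ)/ma-def2-SVP (with p functions on hydrogen), 8.7 eV.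

Only now the energy. The setting, unless another is named: electronic energy, ωB97M-V/def2-TZVP//B3LYP-D3(BJ)/ma-def2-SVP (with p functions on hydrogen), a conductor-like polarizable continuum model of water, with a barrier measured from the complex of the two partners; the geometries were optimised in that medium too. How high is the pass? The calculation arrives at a barrier of 11.2 kcal/mol in electronic energy above the complex of the two partners at ωB97M-V/def2-TZVP//B3LYP-D3(BJ)/ma-def2-SVP (with p functions on hydrogen) in a conductor-like polarizable continuum model of water. Where does the step end? It ends with a reaction energy that comes to -2.4 kcal/mol in electronic energy between the minima at the two ends of the path at ωB97M-V/def2-TZVP//B3LYP-D3(BJ)/ma-def2-SVP (with p functions on hydrogen) in a conductor-like polarizable continuum model of water.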